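The methyl member: `[BH3-:5][NH3+:3].C/[CH:9]=[N:1]/C>>[BH2:5][NH2:3].C[CH2:9][NH:1]C`. The cyclopropyl member: `[BH3-:5][NH3+:3].C/[N:1]=[CH:9]/C1CC1>>[BH2:5][NH2:3].C[NH:1][CH2:9]C1CC1`. The two reactions shown share their class: either one, taken from left to right as drawn, is a transfer of two hydrogens from an amine borane to an imine.

Both members share one amine borane on the left-hand side, with H5 on B5, H3 on N3, a formal negative charge on B5 and a formal positive charge on N3. Beside it stands an imine, its double bond joining C9 and N1. The right-hand side of each member holds two neutral molecules: one with B5 bonded to N3 and two hydrogens on each of these atoms, and an amine in which N1 carries the former H3 and C9 carries the former H5. The bonds H3-N1 and H5-C9 are new on that side; H3-N3 and B5-H5 are gone, and C9-N1 drops to a single bond. The one group that is changed stands on C9: a methyl group in the methyl member and, in the cyclopropyl member, a cyclopropyl group attached through one carbon of its three-membered ring. On both sides of each reaction this group sits directly on C9, an atom whose bonds change: at the imine carbon on the left-hand side, and at the amine carbon bonded to the former H5 and N1 on the right-hand side.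

Both reaction energies are defined alike: the difference between the separate, relaxed molecules of the two sides, with the left-hand side subtracted; lower means more negative or less positive, and a lower member is named only where the two differ by more than 1.0 kcal/mol; only the kind of energy changes; level and medium stay B3LYP-D3(BJ)/def2-SVP and the gas phase; reactants and products keep the structures optimised at B3LYP-D3(BJ)/def2-SVP, where their harmonic frequencies are computed as well; in the free energies the temperature is 298.15 K and each molecule is an ideal gas at 1 atm. Taken in electronic energy, the reaction energy is -26.5 kcal/mol in the methyl member's case and -24.7 kcal/mol in the cyclopropyl member's, so that the methyl member lies 1.8 kcal/mol lower. The methyl member has a reaction energy of -24.5 kcal/mol in free energy, the cyclopropyl member one of -23.0 kcal/mol; the methyl member's reaction energy is the lower of the two, by 1.5 kcal/mol. On paper, the cyclopropyl member's reaction forwards and the methyl member's backwards add up to an exchange, whose energy is the cyclopropyl member's reaction energy less the methyl member's. From electronic energy to free energy, +2.0 kcal/mol is the shift of the methyl member's reaction energy and +1.7 kcal/mol that of the cyclopropyl member's; the difference was +1.8 kcal/mol and becomes +1.5 kcal/mol: a change of 0.3 kcal/mol. Within the class (151 counted pairs from 125 reactions), by size, reaction energies shift by 2.0 kcal/mol in the median and differences change by 0.4 kcal/mol; eight in ten differences change by no more than 0.8 kcal/mol; ranking is possible in electronic energy for 95 pairs: in free energy the ranking comes out the same in 83, opposite in none, too close to call in 12; this pair was itself counted. If the pair is a new one of this class, carry the difference in electronic energy over unchanged; eight times out of ten the difference in free energy lies within 0.8 kcal/mol of that; of the 95 ranked pairs the ranking survives in 83; for a single reaction energy the median shift is 2.0 kcal/mol, two times the difference's 0.4 kcal/mol or more; the counts compare one setting with the other and give no verdict on the harmonic treatment. Held against that rule, this pair's difference changes by 0.3 kcal/mol, within the rule's 0.8 kcal/mol; the ranking is the same both times: the methyl member lies lower in electronic energy and in free energy.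

How often such an estimate holds was counted on some computed cases of the class; for further cases it may hold less often.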